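Take the reaction on the board: `C=CC[N:5]=[N+:6]=[N-:7].C[C:8]([N+](=O)[O-])=[CH2:1]>>C=CC[N:5]1[N:6]=[N:7][C@:8](C)([N+](=O)[O-])[CH2:1]1`. Start with what sits where. On the left you have two partners. In the azide, the allyl group sits on N5, at one end of a chain of three nitrogens. N6 stands in the middle with a formal plus charge, and N7 at the other end carries a formal minus charge and no substituent. Now the alkene: what hangs on its two carbons? C8 carries a methyl group and a nitro group, and C1 is a bare methylene end with its two hydrogens. So each partner has one end that bears groups and one end that bears none, as drawn.

Which end meets which? The product tells you: N5, with its allyl group, is bonded to C1, and N7 is bonded to C8. So N5-C1 forms, N7-C8 forms, and C1-C8 and N5-N6 each drop to a single bond. What do you get? The product, `C=CC[N:5]1[CH2:1][C@@:8](C)([N+](=O)[O-])[N:7]=[N:6]1`, holds a five-membered ring of three nitrogens and two carbons. Walk round it and you pass N5, N6, N7, C8 and C1, then return to N5. C8 now has four different neighbours, the methyl group, the nitro group, N7 and C1, so it is a stereocentre. The allyl group stays on N5, and its own double bond is drawn unchanged on both sides. Does anything leave? No: every atom of both partners is in the product. The formal charges of the azide chain are gone from the ring, and the nitro group keeps its own.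

How high is the barrier for this step? Each number in a solvent rests on single points at the gas-phase geometries, in electronic energy at B3LYP-D3(BJ)/def2-SVP, and is set against the gas phase; the barrier is counted from the complex of the two partners; up to 0.5 kcal/mol counts as about the same. The calculation finds a barrier of 15.0 kcal/mol in the gas phase. The conductor-like model lowers the barrier by 0.7 kcal/mol in acetonitrile and lowers it by 0.3 kcal/mol in toluene: the second counts as about the same as in the gas phase. SMD lowers the barrier by 1.2 kcal/mol in acetonitrile and lowers it by 0.7 kcal/mol in toluene. The conductor-like model and SMD lie within 0.5 kcal/mol of each other in the barrier, for each solvent. By charge is meant the IAO charge. The labelled atoms are N5, N6 and N7 of the azide chain and C1 and C8 of the alkene, and at them N5-C1 and N7-C8 form and C1-C8 and N5-N6 each drop to a single bond. The labelled atoms bear 0.35 e less charge, whatever its sign, at the transition state than at the reactant end of the path. In every 100 steps computed alike whose labelled atoms bear over 0.10 e less charge, signs aside, at the transition state, acetonitrile in the conductor-like model lowers the barrier in 31, raises it in 33 and leaves it about the same in 36: this step belongs to the 31 with the lower barrier; in SMD acetonitrile lowers this step's barrier.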